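I start where the forecaster started, with the two drawings and nothing else. The reactant is `C=C(C)C(C)=O`, the product `CC1=C(C)OC1`. With labels the step reads `C[C:3](=[O:2])[C:5](C)=[CH2:4]>>C[C:3]1=[C:5](C)[CH2:4][O:2]1`.

Let me walk along the chain. O2 is double-bonded to C3. C3 is joined to C5. C5 is double-bonded to the methylene carbon C4. C3 carries a methyl group, and C5 carries another one. In the product O2 and C4 are bonded, so a ring has closed. That ring has four members: O2, C3, C5 and C4.

The forecaster thought at once of a ring closure of the conjugated chain. It pictured C4 swinging toward O2 while the double bonds rearrange. I can follow the bookkeeping from the drawings myself. C4-O2 forms. C5-C4 drops to a single bond. C3-C5 rises to a double bond. C3-O2 drops to a single bond. No bond breaks.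

Now the cost, as the forecaster saw it. The forecaster reasoned that the closure would give up the strong carbonyl pi bond for weaker bonding in a small ring. It reasoned that the step should therefore cost energy overall. It assumed that the reverse opening would carry a barrier of its own. The forecaster concluded that the forward barrier should be the energy of the closure plus that reverse barrier.

Then the methyl groups. The forecaster judged that they would do nothing to stabilise the new bond. It expected nothing to stand in the way of C4 on its approach to oxygen.

Last, the look of the saddle point. The forecaster argued that a step costing so much energy should have a transition state close to the product. It expected a late transition state, with the new bond still longer than the finished ring bond.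

That is the whole forecast. I move on to the calculation.

I take the geometry before anything else. At the saddle point the reacting atoms form a ring of four atoms, and the optimised structure has C4-O2 measuring 1.96 Å at the transition state. On this distance, the forecast of 1.98 Å for C4-O2 was 0.02 Å too long, which counts as a hit. For scale, the closed ring ends with C4-O2 measuring 1.47 Å at the product end of the path. The vibrational analysis of the saddle point finds a single imaginary frequency of 822i cm-1, and the path runs in one stage.

How high is it? I need a convention for the energies: unless something else is named, an energy here is an electronic energy at ωB97M-V/def2-TZVP on geometries from B3LYP-D3(BJ)/def2-SVP in the gas phase, and a barrier is counted from the minimum at the reactant end of the path. The climb from the open enone comes out as a barrier in electronic energy above the minimum at the reactant end of the path at ωB97M-V/def2-TZVP//B3LYP-D3(BJ)/def2-SVP in the gas phase that comes to 54.4 kcal/mol. The blind forecast of 50.0 kcal/mol for the barrier in electronic energy above the minimum at the reactant end of the path at ωB97M-V/def2-TZVP//B3LYP-D3(BJ)/def2-SVP in the gas phase was 4.4 kcal/mol too low. The closure itself comes with a reaction energy in electronic energy between the minima at the two ends of the path at ωB97M-V/def2-TZVP//B3LYP-D3(BJ)/def2-SVP in the gas phase that comes to 23.9 kcal/mol.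

How far along is the bonding at the top? A word on terms: by bond order is meant the Wiberg bond order in the IAO basis, by charge the IAO charge, at B3LYP-D3(BJ)/def2-SVP. The new bond appears as C4-O2 with a bond order of 0.56 at the transition state. Around the ring I find C5-C4 with a bond order of 1.29, C3-C5 with a bond order of 1.43 and C3-O2 with a bond order of 1.35. In terms of progress, C4-O2 has made 58% of its change in bond order. As for where the saddle point lies on the path, the blind forecast that the transition state would be late does not hold: the saddle point is central.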